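The trifluoromethyl member: `O=c1o[cH:3][c:1](C(F)(F)F)[cH:5][cH:4]1.COB(OC)[C:8]#[CH:2]>>COB(OC)[C:8]1=[CH:2][C@@H:4]2C(=O)O[C@H:3]1[C:1](C(F)(F)F)=[CH:5]2`. The methyl member: `C[c:1]1[cH:5][cH:4]c(=O)o[cH:3]1.COB(OC)[C:8]#[CH:2]>>COB(OC)[C:8]1=[CH:2][C@H:4]2C(=O)O[C@@H:3]1[C:1](C)=[CH:5]2`.

The pair shown is made of two reactions of a single class: each time, from left to right as drawn, a Diels-Alder reaction of a 2-pyrone with an alkyne.

Both reactions use one and the same alkyne, so that part of the drawing needs reading once: a terminal alkyne with a dimethoxyboryl group on C8 and a hydrogen on C2. The other molecule on the left-hand side is a pyrone each time, a six-membered ring of one oxygen and five carbons, with a carbonyl on a carbon beside the ring oxygen. Going round from the other side of that oxygen, the ring carbons are C3, C1, C5 and C4, and C4 is bonded to the carbonyl carbon. The right-hand side of each member is one bicyclic molecule. It holds a ring of six carbons, crossed by a two-atom bridge made of the carbonyl carbon and the oxygen. Two bonds are new on the right: C4-C2 and C3-C8, each joining an alkyne carbon to a pyrone carbon. No connection between two atoms is gone. C1-C3 drops to a single bond, C4-C5 drops to a single bond, C5-C1 rises to a double bond, and C2-C8, triple on the left, is double on the right. The one group that is changed is the substituent on C1: trifluoromethyl in the trifluoromethyl member, methyl in the methyl member. On the left-hand side, C1 takes no new bond but lies next to C3, which does. On the right-hand side the group is still on C1, now an end of the double bond C5-C1 and next to C3, which carries the new bond C3-C8.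

What is compared throughout is the electronic reaction energy at B3LYP-D3(BJ)/def2-SVP; the same structures, those optimised in the gas phase, are used in both media; a reaction energy is, for both members, the difference between the separate, relaxed molecules of the two sides, left-hand side subtracted from right-hand side; a difference of 1.0 kcal/mol or less is too close to call; above that, the lower reaction energy is the more negative or less positive one.

The reaction energies in the gas phase are -35.6 kcal/mol (the trifluoromethyl member) and -35.4 kcal/mol (the methyl member); with a difference of 0.2 kcal/mol no lower member is named.

Taken in a conductor-like polarizable continuum model of acetonitrile, the reaction energy is -33.7 kcal/mol in the trifluoromethyl member's case and -32.6 kcal/mol in the methyl member's, so that the trifluoromethyl member lies 1.1 kcal/mol lower.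

The difference, the methyl member's reaction energy less the trifluoromethyl member's, is itself a reaction energy: that of a formal exchange, the methyl member's reaction run forwards and the trifluoromethyl member's run backwards.

Between the gas phase and the conductor-like model of acetonitrile the shifts in reaction energy are +1.9 kcal/mol for the trifluoromethyl member, +2.8 kcal/mol for the methyl member; that takes the difference from +0.2 kcal/mol to +1.1 kcal/mol: a change of 0.9 kcal/mol.

For this class the count runs over 533 pairs, which draw on 315 reactions: the median sizes are 2.0 kcal/mol for the shift of a reaction energy and 0.5 kcal/mol for the change of a difference; in eight pairs out of ten the change stays at 0.9 kcal/mol or less; 414 pairs can be ranked in the gas phase, and in the conductor-like model of acetonitrile the ranking is unchanged in 383, reversed in none and lost, as too close, in 31; the pairs counted for the class include this pair.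

In the case of one more pair from this class, take the difference as it stands in the gas phase and use that value in the conductor-like model of acetonitrile: eight pairs out of ten stay within 0.9 kcal/mol; the ranking is kept in 383 of 414 ranked pairs; one reaction energy alone shifts by 2.0 kcal/mol in the median, at least double the 0.5 kcal/mol of a difference; the 0.9 kcal/mol reflects how the differences scatter, not how accurate the continuum model is.

This pair's own difference changes by 0.9 kcal/mol between the two settings, within the rule's 0.9 kcal/mol; in the gas phase no lower member can be named, while in the conductor-like model of acetonitrile the trifluoromethyl member lies lower.

How often such an estimate holds was counted on some computed cases of the class; for further cases it may hold less often.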